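At the reactant end of the path stands `[H]/[N:9]=[C:5](/OC[CH:2]=[O:7])[CH3:6]`, an open chain. N9 is doubly bonded to C5, and C5 carries the methyl carbon C6, one of whose hydrogens is H6. Through an oxygen and a methylene group C5 is linked to the aldehyde carbon C2, which is doubly bonded to O7. The product is `C1O[C:5](=[CH2:6])[NH:9][O:7][CH2:2]1`, in which N9 and O7 are neighbours in a ring and C6 has become an exocyclic methylene end.

Which bonds have to change to get from one to the other? C6-H6 breaks, and C2-H6 forms, so H6 travels from the methyl carbon to the aldehyde carbon. N9-O7 forms, and that closes the ring. In the drawn structures C6-C5 rises to a double bond, C5-N9 drops to a single bond, and C2-O7 drops to a single bond. At the transition state the reacting atoms form a ring of six atoms.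

That leaves several things open. Does the hydrogen move while nitrogen and oxygen join, or do these events come one after the other? Where on the path does the transition state lie? How high is it?

Two conventions are needed to follow the path. For the bonds, bond orders are Wiberg bond orders in the IAO basis. For the energies, barriers are counted from the minimum at the reactant end of the path; unless something else is named they are given in electronic energy, in the gas phase, at B3LYP-D3(BJ)/def2-SVP.

Where do H6, C2, N9 and O7 stand near the start of the stretch? In the computed path, 3% into the stretch of the path in which the bonds change, the electronic energy at B3LYP-D3(BJ)/def2-SVP in the gas phase stands at 41.0 kcal/mol above the minimum at the reactant end of the path; C2-H6 is 1.93 Å long (bond order 0.05), N9-O7 is 2.20 Å long (0.05), C6-H6 is 1.12 Å long (0.87).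

The next thing to look at is the hydrogen itself, held between its old carbon and its new one. How do the two bonds to H6 relate? The calculation finds that along the path C6-H6 and C2-H6 change together. In position, C6-H6 is half changed at 27% of the stretch of the path in which the bonds change, and C2-H6 is half changed at 30% of that stretch.

What of the ring-closing bond between nitrogen and oxygen? As for the sequence, along the path C2-H6 changes before N9-O7, and N9-O7 is half changed at 48% of the stretch of the path in which the bonds change. Does this split the path into separate events? By the computed bond orders, along the path the bonds change in one stage.

Where is the top? On this scale, the transition state lies at 41% of the stretch of the path in which the bonds change. What do the three bonds look like there? At the summit, 41% into the stretch of the path in which the bonds change, the electronic energy at B3LYP-D3(BJ)/def2-SVP in the gas phase stands at 84.4 kcal/mol above the minimum at the reactant end of the path; C2-H6 is 1.21 Å long (bond order 0.70), N9-O7 is 2.08 Å long (0.40), C6-H6 is 1.82 Å long (0.18).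

How high is the climb, then? The saddle point stands for an 84.4 kcal/mol barrier in electronic energy above the minimum at the reactant end of the path at B3LYP-D3(BJ)/def2-SVP in the gas phase. On the same geometries a second treatment yields a 91.9 kcal/mol barrier in electronic energy above the minimum at the reactant end of the path at ωB97M-V/def2-TZVP//B3LYP-D3(BJ)/def2-SVP in the gas phase.

Beyond the top, the thing to watch is the distance between N9 and O7, together with what remains between C6 and H6. Close to the product end of the stretch, 96% into the stretch of the path in which the bonds change, the electronic energy at B3LYP-D3(BJ)/def2-SVP in the gas phase stands at 65.4 kcal/mol above the minimum at the reactant end of the path; C2-H6 is 1.11 Å long (bond order 0.92), N9-O7 is 1.70 Å long (0.82), C6-H6 is 2.38 Å long (0.01).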